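The forecaster could see two drawn structures and the list of bonds that change; it could see no energy, no distance and no bond order. The starting molecule is `C[C:4](C(N)[CH:9]=[O:1])([OH:6])[C:8](=O)O`, and what comes out of the step is `C[C:4](C(N)[CH:9]([OH:1])[C:8](=O)O)=[O:6]`.

What do the drawings demand? The carboxyl carbon C8 sits on C4, the carbon that also carries a methyl group and the hydroxyl group made of O6 and H6. One carbon along the chain, past the carbon with the amino group, stands the aldehyde carbon C9 with its oxygen O1. C8-C4 breaks and C9-C8 forms. O6-H6 breaks and O1-H6 forms. C4-O6 rises to a double bond, and C9-O1 drops to a single bond. A tertiary alcohol β to an aldehyde becomes a ketone with a secondary alcohol β to it.

How costly should that be? The forecaster reasoned that a shift of a carbon group with nothing at hand to carry the proton would be expensive. It thought that the old bond at C4 would have to give way before C8 had real bonding to C9. It reasoned that the two oxygens on the migrating carbon would steady it only somewhat, and that the proton would have to travel along with the carbon. From this it expected a high barrier.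

Where should the saddle point lie? The forecaster judged the two sides of the equation to be close in energy, so it expected a transition state roughly midway. The new carbon-carbon contact should there be stretched but already bonding. The proton was expected to hang between the two oxygens, close to neither.

Now the calculation, beginning with its conventions: what follows is electronic energy at M06-2X/def2-TZVP on geometries from B3LYP-D3(BJ)/def2-SVP in the gas phase wherever nothing else is named, with each barrier counted from the minimum at the reactant end of the path. A second convention concerns bonding: by bond order is meant the Wiberg bond order in the IAO basis, by charge the IAO charge, at B3LYP-D3(BJ)/def2-SVP.

What does the saddle point look like? The reacting atoms form a ring of six atoms, and the path runs in one stage. For the migrating carbon the optimised structure has C9-C8 at 2.12 Å at the transition state and C8-C4 at 2.29 Å. On the new carbon-carbon bond, the forecast of 2.10 Å for C9-C8 is 0.02 Å shorter than the calculated value and counts as a hit.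

Where is the proton? The computed geometry places O1-H6 at 1.41 Å and O6-H6 at 1.08 Å. The forecast of 1.25 Å for O1-H6 is 0.16 Å shorter than the calculated value.

How far have the bonds come? For the carbon pair, C8-C4 stands at 73% of its change in bond order, while C9-C8 stands at 38% of its change in bond order. For the proton pair, O6-H6 stands at 31% of its change in bond order and O1-H6 stands at 30% of its change in bond order. Over the whole set, the four forming and breaking bonds have made 43% of their change in bond order on average. As to the place of the saddle point on the path, the blind forecast that the transition state would be central holds: the transition state is central.

How do the two ends compare in energy? The step has a reaction energy in electronic energy between the minima at the two ends of the path at M06-2X/def2-TZVP//B3LYP-D3(BJ)/def2-SVP in the gas phase that comes to -5.2 kcal/mol. At this level the step runs further downhill than the forecaster's guess of two sides close in energy.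

How high is the climb? The calculation finds a barrier of 57.7 kcal/mol in electronic energy above the minimum at the reactant end of the path at M06-2X/def2-TZVP//B3LYP-D3(BJ)/def2-SVP in the gas phase. Against this number, the blind forecast of 38.0 kcal/mol for the barrier in electronic energy above the minimum at the reactant end of the path at M06-2X/def2-TZVP//B3LYP-D3(BJ)/def2-SVP in the gas phase lies 19.7 kcal/mol under the calculated value.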